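The forecaster thought first of what the two drawn structures could become once joined. Drawn out, the step is `CC(=O)c1cccc([C:9]#[N+:4][S-:3])c1.C[CH:8]=[CH2:7]>>CC(=O)c1cccc([C:9]2=[N:4][S:3][C@H:8](C)[CH2:7]2)c1`.

The step drawn here, read from left to right, is a 1,3-dipolar cycloaddition of a nitrile sulfide to an alkene.

Partner A is `CC(=O)c1cccc([C:9]#[N+:4][S-:3])c1`, which bears S3, N4 and C9, and partner B is `[CH2:7]=[CH:8]C`, which bears C7 and C8. What can be read off the drawing comes next. In partner A, C9 is triply bonded to N4, N4 bears the positive formal charge, and S3 bears the negative one. C9 also stands on a benzene ring, and an acetyl group sits meta to it. In partner B, a double bond joins C7 and C8, and the methyl group stands on C8. The product carries a five-membered ring. Read around that ring, the atoms run from S3 through N4, C9 and C7 to C8, and C8 closes back on S3. Two bonds form, C9-C7 and S3-C8. C7-C8 drops to a single bond, and C9-N4 drops to a double bond. No bond of the acetyl group changes.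

How high should the climb be? The forecaster reasoned that a nitrile sulfide should be a very reactive dipole toward a simple alkene. It argued that bringing two molecules together should add an entropic penalty to the electronic climb. The forecaster inferred its figure for the free-energy barrier from those two thoughts.

Where on the path should the saddle point lie? The forecaster reasoned that trading two pi bonds for two sigma bonds should make the step strongly exergonic. It concluded that the transition state should come early, with both forming bonds still long.

What should the two forming bonds look like there? The forecaster judged that C9 should be the electrophilic end of the dipole. It reasoned that C7 should carry the larger coefficient of the alkene's occupied frontier orbital. The carbon-carbon contact was therefore expected to be the main interaction. The forecaster expected the sulfur-carbon distance to be the greater of the two because of the size of sulfur and the lag of that end.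

Now the calculation, beginning with the saddle point itself. It locates a transition state with a single imaginary frequency of 327i cm-1. Along the path the bonds change in one stage.

How long is the carbon-carbon contact? The optimised structure has C9-C7 measuring 2.25 Å at the transition state. The forecast of 2.25 Å for C9-C7 came out exactly right, which counts as a hit.

And the contact at sulfur? The same structure shows S3-C8 measuring 2.82 Å. The forecast of 2.55 Å for S3-C8 came out 0.27 Å too short.

What are these distances in the finished ring? The product has C9-C7 measuring 1.52 Å at the product end of the path and S3-C8 measuring 1.87 Å.

How far have the bonds come at the saddle point? Here the measure changes from distance to electrons, and the charges are IAO charges and the bond orders are of Wiberg's kind, in the IAO basis, at B3LYP-D3(BJ)/def2-SVP. The two new bonds stand at a bond order of 0.28 for C9-C7 at the transition state and a bond order of 0.23 for S3-C8. The two old multiple bonds stand at a bond order of 2.12 for C9-N4 and a bond order of 1.67 for C7-C8. Counted as progress, C9-C7 has made 28% of its change in bond order, and S3-C8 has made 24% of its change in bond order. The motion across the saddle has a division of its own. Of the stretching of the two forming bonds in the imaginary mode, C9-C7 makes up 74%. The two forming bonds have made 26% of their change in bond order on average at the transition state, and the structure has a synchronicity of 0.91 at the transition state. The blind forecast that the transition state would be early holds: this is an early transition state.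

Does charge pass between the two molecules on the way up? The partners carry a net charge of -0.02 e on partner A at the transition state and a net charge of 0.02 e on partner B at the transition state.

Which pairing of frontier orbitals has the narrower gap? The gap from the HOMO of partner A to the LUMO of partner B at B3LYP-D3(BJ)/def2-SVP, 6.4 eV, is larger than the gap from the HOMO of partner B to the LUMO of partner A at B3LYP-D3(BJ)/def2-SVP, 4.6 eV.

What does it cost to bring the partners into this shape? The energies start here. The level is ωB97M-V/def2-TZVP//B3LYP-D3(BJ)/def2-SVP in the gas phase and the energies are given in free energy (harmonic, 1 atm), unless something else is named; a barrier is counted from the separated molecules. The electronic distortion energy of partner B at B3LYP-D3(BJ)/def2-SVP in the gas phase, 4.5 kcal/mol, is smaller than that of partner A, 14.0 kcal/mol. Interaction with the other partner enters the balance too. The 14.0 kcal/mol of electronic energy to distort partner A, the 4.5 kcal/mol of electronic energy to distort partner B and the electronic interaction energy of -14.0 kcal/mol between them add up to the barrier of 4.5 kcal/mol in electronic energy above the separated molecules at B3LYP-D3(BJ)/def2-SVP in the gas phase.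

What does the whole step release? The calculation places a reaction energy of -36.3 kcal/mol in free energy (harmonic, 1 atm) between the separate, relaxed molecules of the two sides at ωB97M-V/def2-TZVP//B3LYP-D3(BJ)/def2-SVP in the gas phase.

The last question is the height of the climb. It comes out as a 22.2 kcal/mol barrier in free energy (harmonic, 1 atm) above the separated molecules at ωB97M-V/def2-TZVP//B3LYP-D3(BJ)/def2-SVP in the gas phase. The blind forecast of 23.0 kcal/mol for the barrier in free energy (harmonic, 1 atm) above the separated molecules at ωB97M-V/def2-TZVP//B3LYP-D3(BJ)/def2-SVP in the gas phase came out 0.8 kcal/mol too high, which counts as a hit.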